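Read as drawn, `c1c([C@H](CC[N:9]2CC(c3ccccc3)C2)C(=O)NCc2cc(cc(C(F)(F)F)c2)C(F)(F)F)ccc(F)c1.[CH3:5][Cl:8]>>O=C(NCc1cc(C(F)(F)F)cc(C(F)(F)F)c1)[C@@H](CC[N@+:9]1([CH3:5])C[C@@H](c2ccccc2)C1)c1ccc(F)cc1.[Cl-:8]` sets two molecules side by side. In the substrate, N9 bears three carbon substituents: two ring methylene groups and a two-carbon chain. Those methylene groups belong to a four-membered ring, with a phenyl group on its remaining carbon. The chain runs to a stereocentre carrying a fluorinated phenyl group and an amide carbonyl, and the amide nitrogen bears a benzyl group with two trifluoromethyl groups on its ring. In the chloromethane, C5 carries three hydrogens and Cl8. On the right of the reaction, N9 bears four carbon substituents and a positive formal charge, C5 is the methyl group on it, and Cl8 stands as chloride. N9-C5 forms and C5-Cl8 breaks.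

In kind, the step is a substitution of halide by a tertiary amine.

How high is the barrier of this step? And how does that height depend on the kind of energy and on the zero of the count?

Counting starts at the separated molecules, in gas-phase electronic energy, unless said otherwise. The source of geometries and energies is OrbMol v2 (a neural network potential).

For this step the computation returns a barrier that comes to 24.5 kcal/mol above the isolated molecules, in electronic energy. The barrier belongs to a single starting conformer.

Bare electronic energy is one kind of energy among several. What does free energy make of the same saddle point? In the treatment of low modes after Grimme, each vibration's entropy lies between that of a harmonic oscillator and that of a free rotor, closer to the rotor the softer the vibration, while zero-point energy and enthalpy stay harmonic. Free energy (Grimme's treatment of low modes, 1 atm and 298 K) instead of electronic energy raises the barrier measured from the separate molecules by 12.3 kcal/mol. The step then carries a barrier that comes to 36.8 kcal/mol above the separate molecules, in free energy.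

From where is the barrier counted? Two partners offer two zeros: the molecules apart, or the pair held in contact. The electronic barrier is 5.9 kcal/mol higher from the complex of both partners than from the isolated molecules. The second zero gives a barrier that comes to 30.4 kcal/mol above the partners' complex, in electronic energy. Beside it stands a barrier that comes to 31.5 kcal/mol above the complex of the two partners, in free energy. The potential mimics ωB97M-V with def2-TZVPD.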